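The bonds to account for in `COC(=O)[C@:5]12[C@H](SC)C[C@H:4]([CH:6]=[N:1]1)[N:9]=[N:7]2>>COC(=O)[C:5]1=[N:1][CH:6]=[CH:4]C[C@H]1SC.[N:9]#[N:7]` are C5-N7 and N9-C4: both have to break, and no bond forms between atoms that were unbonded. N7 is bonded to C5 and N9 to C4, so the bridge of N7 and N9 leaves as `[N:9]#[N:7]`, and N7-N9 rises to a triple bond. In the remaining ring, C5-N1 and C4-C6 each rise to a double bond, and C6-N1 drops to a single bond. What stays is the six-membered ring of `COC(=O)[C:5]1=[N:1][CH:6]=[CH:4]C[C@H]1SC`, with the ester group still on C5. The step drawn here, read from left to right, is a retro-Diels-Alder loss of dinitrogen from the bicyclic adduct of an azine and an alkene.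

The saddle point and the minima on both sides were optimised at B3LYP-D3(BJ)/def2-SVP, and every other level here is a single point on those geometries. How high does the saddle point lie above the bicyclic reactant, what reaction energy goes with it, and how far do these numbers differ from one level to the next? Barriers are counted from the reactant at its lowest located minimum; unless something else is named they are given in electronic energy, in the gas phase, at B3LYP-D3(BJ)/def2-SVP. The calculation gives a 5.5 kcal/mol barrier at B3LYP-D3(BJ)/def2-SVP in the gas phase, in electronic energy, above the reactant at its lowest located minimum. For the whole step it finds a reaction energy of -36.1 kcal/mol at B3LYP-D3(BJ)/def2-SVP in the gas phase, in electronic energy, between the separate, relaxed molecules of the two sides.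

The two levels that share the functional of the geometry's own level come next. One of them yields a 3.8 kcal/mol barrier at B3LYP/def2-SVP//B3LYP-D3(BJ)/def2-SVP in the gas phase, in electronic energy, above the reactant at its lowest located minimum; from B3LYP-D3(BJ)/def2-SVP to B3LYP/def2-SVP//B3LYP-D3(BJ)/def2-SVP the barrier, counted from the reactant at its lowest located minimum, falls by 1.7 kcal/mol; both barriers are in electronic energy in the gas phase. Its reaction energy stands as a reaction energy of -42.1 kcal/mol at B3LYP/def2-SVP//B3LYP-D3(BJ)/def2-SVP in the gas phase, in electronic energy, between the separate, relaxed molecules of the two sides. The other, with a different basis set, yields a 5.1 kcal/mol barrier at B3LYP-D3(BJ)/6-31G(d)//B3LYP-D3(BJ)/def2-SVP in the gas phase, in electronic energy, above the reactant at its lowest located minimum; from B3LYP-D3(BJ)/def2-SVP to B3LYP-D3(BJ)/6-31G(d)//B3LYP-D3(BJ)/def2-SVP the barrier, counted from the reactant at its lowest located minimum, moves by 0.4 kcal/mol, which counts as about the same; both barriers are in electronic energy in the gas phase. Its reaction energy stands as a reaction energy of -34.4 kcal/mol at B3LYP-D3(BJ)/6-31G(d)//B3LYP-D3(BJ)/def2-SVP in the gas phase, in electronic energy, between the separate, relaxed molecules of the two sides.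

What do the two levels built on a second functional give? The first of the two brings an 8.4 kcal/mol barrier at M06-2X/6-311+G(d,p)//B3LYP-D3(BJ)/def2-SVP in the gas phase, in electronic energy, above the reactant at its lowest located minimum; from B3LYP-D3(BJ)/def2-SVP to M06-2X/6-311+G(d,p)//B3LYP-D3(BJ)/def2-SVP the barrier, counted from the reactant at its lowest located minimum, rises by 2.9 kcal/mol; both barriers are in electronic energy in the gas phase. For the whole step it has a reaction energy of -38.6 kcal/mol at M06-2X/6-311+G(d,p)//B3LYP-D3(BJ)/def2-SVP in the gas phase, in electronic energy, between the separate, relaxed molecules of the two sides. The second brings an 8.0 kcal/mol barrier at M06-2X/def2-TZVP//B3LYP-D3(BJ)/def2-SVP in the gas phase, in electronic energy, above the reactant at its lowest located minimum; from B3LYP-D3(BJ)/def2-SVP to M06-2X/def2-TZVP//B3LYP-D3(BJ)/def2-SVP the barrier, counted from the reactant at its lowest located minimum, rises by 2.5 kcal/mol; both barriers are in electronic energy in the gas phase. For the whole step it has a reaction energy of -40.6 kcal/mol at M06-2X/def2-TZVP//B3LYP-D3(BJ)/def2-SVP in the gas phase, in electronic energy, between the separate, relaxed molecules of the two sides.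

A third functional closes the series and brings a 7.6 kcal/mol barrier at PBE0-D3(BJ)/def2-TZVP//B3LYP-D3(BJ)/def2-SVP in the gas phase, in electronic energy, above the reactant at its lowest located minimum; from B3LYP-D3(BJ)/def2-SVP to PBE0-D3(BJ)/def2-TZVP//B3LYP-D3(BJ)/def2-SVP the barrier, counted from the reactant at its lowest located minimum, rises by 2.1 kcal/mol; both barriers are in electronic energy in the gas phase. The same level returns a reaction energy of -32.4 kcal/mol at PBE0-D3(BJ)/def2-TZVP//B3LYP-D3(BJ)/def2-SVP in the gas phase, in electronic energy, between the separate, relaxed molecules of the two sides.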